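Seven groups take turns on one carbon of a diene: what, if anything, changes from member to member along with the barrier?

Before any number, what has to be known is what the members share. Take the methylsulfonyl member, `CS(=O)(=O)[C:3]([CH:5]=[CH2:8])=[CH2:1].O=C/[CH:2]=[CH:7]/Cl>>CS(=O)(=O)[C:3]1=[CH:5][CH2:8][C@H:2](C=O)[C@@H:7](Cl)[CH2:1]1`. The diene `[CH2:8]=[CH:5][C:3](=[CH2:1])S(C)(=O)=O` meets `O=C/[CH:2]=[CH:7]/Cl`, whose carbon C2 bears the aldehyde group and whose carbon C7 bears chlorine. C8-C2 forms and C1-C7 forms. Nothing breaks. C5-C3 rises to a double bond, C8-C5 drops to a single bond, C3-C1 drops to a single bond and C2-C7 drops to a single bond. The product `CS(=O)(=O)C1=CC[C@H](C=O)[C@@H](Cl)C1` holds a ring of six carbon atoms, and all seven members close the same ring between the same labelled atoms.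

What, then, differs? Only the group on C3, one of the two inner carbons of the diene. C3 is bonded directly to C1, one end of the diene, and reaches the other end, C8, through C5. The group itself forms no new bond.

The atom that ties the group to C3 sorts the members into three sets. Sulfur does so in the methylsulfonyl member. Oxygen does so in the acetoxy member, `C=CC(=C)OC(C)=O`, and in the methoxy member, `C=CC(=C)OC`. Carbon does so in the cyclopropyl member, `C=CC(=C)C1CC1`, the trifluoromethyl member, `C=CC(=C)C(F)(F)F`, the methyl member, `C=CC(=C)C`, and the ethyl member, `C=CC(=C)CC`.

How high is the climb in each case? A barrier means nothing without a stated footing. Unless something else is named, an energy here is an electronic energy at ωB97M-V/def2-TZVP on geometries from B3LYP-D3(BJ)/def2-SVP in the gas phase, and a barrier is counted from the separated molecules.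

Begin with the sulfur link and one of the oxygen links: the barrier in electronic energy above the separated molecules at ωB97M-V/def2-TZVP//B3LYP-D3(BJ)/def2-SVP in the gas phase for the methylsulfonyl member, 15.4 kcal/mol, and that for the acetoxy member, 15.7 kcal/mol, are about the same. Two of the carbon links come next: the barrier in electronic energy above the separated molecules at ωB97M-V/def2-TZVP//B3LYP-D3(BJ)/def2-SVP in the gas phase for the cyclopropyl member, 15.9 kcal/mol, and that for the trifluoromethyl member, 16.8 kcal/mol, are about the same. The other oxygen link stands beside a third carbon link: the barrier in electronic energy above the separated molecules at ωB97M-V/def2-TZVP//B3LYP-D3(BJ)/def2-SVP in the gas phase for the methoxy member, 15.7 kcal/mol, and that for the ethyl member, 16.6 kcal/mol, are about the same. That leaves the methyl group, with a 17.1 kcal/mol barrier in electronic energy above the separated molecules at ωB97M-V/def2-TZVP//B3LYP-D3(BJ)/def2-SVP in the gas phase for the methyl member. How wide is the whole spread? The seven barriers span a range of 1.7 kcal/mol between the lowest and the highest value of the barrier in electronic energy above the separated molecules at ωB97M-V/def2-TZVP//B3LYP-D3(BJ)/def2-SVP in the gas phase in the series.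

A sceptic asks next what else moves from one member to the next. Does the reaction energy move along with the barrier? The diene with sulfur on C3 has a reaction energy for the methylsulfonyl member of -50.8 kcal/mol in electronic energy between the separate, relaxed molecules of the two sides at ωB97M-V/def2-TZVP//B3LYP-D3(BJ)/def2-SVP in the gas phase. For the trifluoromethyl group the calculation finds a reaction energy for the trifluoromethyl member of -50.1 kcal/mol in electronic energy between the separate, relaxed molecules of the two sides at ωB97M-V/def2-TZVP//B3LYP-D3(BJ)/def2-SVP in the gas phase. The methoxy group comes with a reaction energy for the methoxy member of -46.4 kcal/mol in electronic energy between the separate, relaxed molecules of the two sides at ωB97M-V/def2-TZVP//B3LYP-D3(BJ)/def2-SVP in the gas phase. The ethyl group comes with a reaction energy for the ethyl member of -47.3 kcal/mol in electronic energy between the separate, relaxed molecules of the two sides at ωB97M-V/def2-TZVP//B3LYP-D3(BJ)/def2-SVP in the gas phase. Across the series the barrier in electronic energy above the separated molecules at ωB97M-V/def2-TZVP//B3LYP-D3(BJ)/def2-SVP in the gas phase shows no usable straight-line relation with the reaction energy in electronic energy between the separate, relaxed molecules of the two sides at ωB97M-V/def2-TZVP//B3LYP-D3(BJ)/def2-SVP in the gas phase.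

The other thing to check is how the two new bonds share the work, and that needs a measure. Bond orders are Wiberg bond orders in the IAO basis, at B3LYP-D3(BJ)/def2-SVP. Where on the path does the saddle point stand? The transition state is early in all seven members.

Which of the two new bonds has come further, and by how much? In one diene with an oxygen link, C8-C2 has made 12% of its change in bond order at the transition state of the methoxy member, while C1-C7 has made 45% of its change in bond order. In the second diene with an oxygen link, C8-C2 has made 19% of its change in bond order at the transition state of the acetoxy member, while C1-C7 has made 51% of its change in bond order. With sulfur on C3, C8-C2 has made 25% of its change in bond order at the transition state of the methylsulfonyl member, while C1-C7 has made 42% of its change in bond order. Among the carbon links, C8-C2 has made 25% of its change in bond order at the transition state of the trifluoromethyl member, while C1-C7 has made 45% of its change in bond order. Two further dienes with carbon links follow suit: at the transition state of the methyl member, C1-C7 is further along than C8-C2, and at the transition state of the ethyl member, C8-C2 is less advanced than C1-C7.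

How evenly do the bonds change, put as a single figure for each member? The oxygen links carry a synchronicity of 0.43 at the transition state of the methoxy member and a synchronicity of 0.55 at the transition state of the acetoxy member. The calculation assigns the carbon links a synchronicity of 0.61 at the transition state of the cyclopropyl member, a synchronicity of 0.63 at the transition state of the methyl member and a synchronicity of 0.66 at the transition state of the ethyl member. The trifluoromethyl group, also tied through carbon, has a synchronicity of 0.71 at the transition state of the trifluoromethyl member. The sulfur link has a synchronicity of 0.74 at the transition state of the methylsulfonyl member.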